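Question: for the addition of dihydrogen to the two inner carbons of a cumulated diimine, say which bonds change, follow the path from the reactant end to the top, and give the height of the barrier.

The first reactant is `N=[C:7]=[C:5]=N`. Its two inner carbons, C5 and C7, are joined to each other, and each of them carries one terminal imine nitrogen with its hydrogen and nothing else. As drawn, the two carbons have the same surroundings. The second reactant is `[H][H]`, which consists of the atoms Ha and Hb alone. The product is `[H]/N=[CH:7]\[CH:5]=N/[H]`. In it every carbon has kept its nitrogen and has taken up one hydrogen. Reading the two sides against each other gives the list of changes. The bonds C5-Ha and C7-Hb form. The bond Ha-Hb breaks. The bond C5-C7 drops to a single bond. At the transition state the reacting atoms C5, C7, Hb and Ha form a ring of four atoms.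

What would one expect from these structures alone? The forecaster reasoned that a thermal addition through four centres suffers from an orbital mismatch, and it reasoned that a favourable reaction energy would not remove this handicap. The barrier was therefore expected to be high. The forecaster argued that nothing in the reactant distinguishes the two carbons, so the two new bonds should grow alike. It thought that the bond between the two hydrogens must lengthen before the carbons can bond, so Ha-Hb was expected to change before C7-Hb. The forecaster pictured a transition state midway between the two ends, and it expected a path in a single stage with no intermediate.

Now the path itself. Two conventions are needed to follow it: barriers are counted from the complex of the two partners; unless something else is named they are given in electronic energy, in the gas phase, at B3LYP-D3(BJ)/def2-SVP. Further, the bond orders are of Wiberg's kind, in the IAO basis and the charges are IAO charges.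

The place to begin is near the reactant end, where the thing to look at is how the two hydrogens stand to each other and to their carbons: 3% into the stretch of the path in which the bonds change, the electronic energy at B3LYP-D3(BJ)/def2-SVP in the gas phase stands at 22.1 kcal/mol above the complex of the two partners; C5-Ha is 2.10 Å long (bond order 0.03), C7-Hb is 2.10 Å long (0.03), Ha-Hb is 0.74 Å long (0.92).

The next place to look at these same atoms lies near the top of the profile: 52% into that stretch the energy stands at 41.8 kcal/mol; C5-Ha is 1.60 Å long (bond order 0.29), C7-Hb is 1.60 Å long (0.29), Ha-Hb is 0.94 Å long (0.51).

Where does the top lie? According to the calculation, the transition state lies at 56% of the stretch of the path in which the bonds change. On its position, the blind forecast that the transition state would be central holds: judged by how far the bond changes have come, the transition state is central.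

How do the two new bonds to carbon relate to each other? The computed bond orders show that along the path C7-Hb and C5-Ha change together. For the bond between the hydrogens, Ha-Hb reaches half of its change at 53% of the stretch of the path in which the bonds change, while C7-Hb reaches half of its change at 63% of that stretch. As to the sequence, the blind forecast that Ha-Hb would change before C7-Hb along the path has the numbers leaning in its favour: they put Ha-Hb ahead, though not by enough on every measure for a firm call. The forecast that the path would run in one stage holds: the path runs in one stage.

How high is the climb? The path has a barrier in electronic energy above the complex of the two partners at B3LYP-D3(BJ)/def2-SVP in the gas phase that comes to 42.1 kcal/mol. A single-point energy on the same geometries yields a barrier in electronic energy above the complex of the two partners at ωB97M-V/def2-TZVP//B3LYP-D3(BJ)/def2-SVP in the gas phase that comes to 43.6 kcal/mol. Regarding the height, the blind forecast of 52.0 kcal/mol for the barrier in electronic energy above the complex of the two partners at B3LYP-D3(BJ)/def2-SVP in the gas phase was 9.9 kcal/mol too high.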